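Let us start with the frontier orbitals of the two molecules on the board, and name them as we go: partner A is `C=C[N:4]=[N+:2]=[N-:5]`, which bears N2, N4 and N5, and partner B is `C/[CH:7]=[CH:1]\OC(F)(F)F`, which bears C1 and C7. Partner A brings the HOMO of partner A at -6.6 eV at B3LYP-D3(BJ)/def2-SVP and the LUMO of partner A at -1.1 eV at B3LYP-D3(BJ)/def2-SVP. Partner B brings the HOMO of partner B at -7.1 eV at B3LYP-D3(BJ)/def2-SVP and the LUMO of partner B at 0.1 eV at B3LYP-D3(BJ)/def2-SVP. We pair each filled orbital with the empty orbital across the way and ask which pairing lies closer. The gap from the HOMO of partner A to the LUMO of partner B at B3LYP-D3(BJ)/def2-SVP, 6.8 eV, is larger than the gap from the HOMO of partner B to the LUMO of partner A at B3LYP-D3(BJ)/def2-SVP, 5.9 eV.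

Now let us write the whole change on the board: `C=C[N:4]=[N+:2]=[N-:5].C/[CH:7]=[CH:1]\OC(F)(F)F>>C=C[N:4]1[N:2]=[N:5][C@@H:1](OC(F)(F)F)[C@H:7]1C`. The step drawn here, read from left to right, is a 1,3-dipolar cycloaddition of an azide to an alkene.

Look at what the drawing asks for. The nitrogen chain runs N4, N2, N5, with a vinyl group on N4. The alkene carbons are C7, which carries a methyl group, and C1, which carries the trifluoromethoxy group through its oxygen. N4-C7 forms and N5-C1 forms, so a five-membered ring closes through N4, N2, N5, C1 and C7. N4-N2 drops to a single bond, and C7-C1 drops to a single bond as well. Three questions go up on the board. How long are the new bonds at the saddle point? How far has each one come? Which way does charge move between the partners?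

Take the lengths. The path runs in one stage, and the optimised saddle point has 2.16 Å for N4-C7 and 2.12 Å for N5-C1 at the transition state. In the product ring we read N4-C7 at 1.47 Å at the product end of the path and N5-C1 at 1.47 Å.

Next we need a measure of bonding. The bond orders are of Wiberg's kind, in the IAO basis and the charges are IAO charges, at B3LYP-D3(BJ)/def2-SVP. How far has each new bond come? The saddle point holds N4-C7 with a bond order of 0.32 at the transition state and N5-C1 with a bond order of 0.37. Beside these stand the bonds of the old skeletons, with N4-N2 with a bond order of 1.38, C7-C1 with a bond order of 1.48 and N2-N5 with a bond order of 2.09. Where does that put us between the two ends? The two forming bonds have made 35% of their change in bond order on average, and the saddle point is early.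

Now the charge question. Partner B has given up 0.09 e of charge at the transition state, and partner A has taken up 0.09 e of charge at the transition state.

That leaves the energy, and we need to fix our terms for it. Here the level is ωB97M-V/def2-TZVP//B3LYP-D3(BJ)/def2-SVP in the gas phase, energies are told in free energy (low modes after Grimme, 1 M) and a barrier is measured from the separated molecules, save where something else is named. How high is the climb? The calculation finds a barrier of 35.3 kcal/mol above the separated molecules, in free energy (low modes after Grimme, 1 M) at ωB97M-V/def2-TZVP//B3LYP-D3(BJ)/def2-SVP in the gas phase. Where does the step end? Beyond the saddle point comes a -15.2 kcal/mol reaction energy between the separate, relaxed molecules of the two sides, in free energy (low modes after Grimme, 1 M) at ωB97M-V/def2-TZVP//B3LYP-D3(BJ)/def2-SVP in the gas phase.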